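The bonds to make and break can be read straight off the drawing of the step: `c1ccc([CH:8]=[N+:7]=[N-:2])cc1.CS[CH:1]=[CH2:3]>>CS[C@@H:1]1[N:2]=[N:7][C@H:8](c2ccccc2)[CH2:3]1`. As drawn, from left to right, this step is a 1,3-dipolar cycloaddition of a diazo compound to an alkene. The left side holds two molecules. The first is phenyldiazomethane, `[N-:2]=[N+:7]=[CH:8]c1ccccc1`: C8 carries a phenyl group and one hydrogen and is double-bonded to N7, which is double-bonded in turn to the end nitrogen, N2. As drawn, N7 has a positive formal charge and N2 a negative one. The second is methyl vinyl sulfide, `[CH2:3]=[CH:1]SC`: C1 carries one hydrogen and the sulfur of the methylthio group, and it is double-bonded to C3, a methylene end. The right side holds one molecule, `CS[C@H:1]1[CH2:3][C@@H:8](c2ccccc2)[N:7]=[N:2]1`, a five-membered ring of three carbons and two nitrogens with no formal charges. Two bonds are new: C8-C3 forms between the diazo carbon and the methylene end, and N2-C1 forms between the end nitrogen and the carbon bearing sulfur. C8-N7 drops to a single bond, and C3-C1 drops to a single bond. No pair of bonded atoms comes apart entirely. N2 and N7 stand in the ring joined by a double bond. C1 and C8 are stereocentres in the product, each drawn with a set configuration, and C3 lies between them as the ring's methylene. Both levels are run on one set of geometries, from B3LYP-D3(BJ)/def2-SVP; each reaction energy is taken between the separate, relaxed molecules of the two sides; the energies are electronic, in the gas phase. This step's reaction energy reads -31.8 kcal/mol at M06-2X/def2-TZVP and -36.6 kcal/mol at ωB97M-V/def2-TZVP: a shift of -4.8 kcal/mol. In this class, with 719 steps counted, shifts run from -4.9 kcal/mol to -3.6 kcal/mol in eight cases of ten, with a median of -4.3 kcal/mol; this step, one of those counted, lies inside that span. With a further step of this class in hand, its reaction energy at M06-2X/def2-TZVP less 4.3 kcal/mol stands for the one at ωB97M-V/def2-TZVP, with a margin of 0.7 kcal/mol, as far as that span reaches from the median; the margin is on the shift between the two levels alone, not on how accurate either level is. On this step: -31.8 kcal/mol less 4.3 kcal/mol gives -36.1 kcal/mol; at ωB97M-V/def2-TZVP the calculation gives -36.6 kcal/mol, a gap of 0.5 kcal/mol, inside the margin.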